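`C[C:1](O/[CH:4]=[CH:2]\O)=[C:7]=O`

C1 carries a methyl group and an ether oxygen and is double-bonded to C7, a ketene carbon whose second double bond goes to oxygen; the ether oxygen leads on to C4, which bears one hydrogen and is double-bonded to C2, and C2 bears one hydrogen and a hydroxyl group. The reaction as drawn is `C[C:1](O/[CH:4]=[CH:2]\O)=[C:7]=O>>C[C@@:1]12O[C@@H:4]1[C@H:2](O)[C:7]2=O`. The class of this step gathers steps that start from one molecule, drawn from a public data set and recomputed alike, in each of which, as here, two carbon-carbon bonds form and two carbon-carbon double bonds become single bonds. In the steps of one class the same bonds change and the same ones share an atom; the members have at most 9 non-hydrogen atoms. The ether oxygen and the hydroxyl group stand cis across the C4-C2 double bond as drawn, and one oxygen atom is all that separates C1 from C4. In the same step C1-C4 forms and C2-C7 forms, and C1-C7 drops to a single bond and C4-C2 drops to a single bond. At the saddle point the reacting atoms form a ring of four atoms. The product `C[C@@:1]12O[C@@H:4]1[C@H:2](O)[C:7]2=O` holds two new rings that share C1-C4: a three-membered ring closed by the ether oxygen and a four-membered carbon ring, in which C7 is a ketone carbon. C1 bears the methyl group and the ring oxygen beside its two ring carbons, C4 bears one hydrogen and that oxygen, and C2 bears one hydrogen and the hydroxyl group. Both barriers are electronic energies in the gas phase, counted from the minimum at the reactant end of the path, on geometries from B3LYP-D3(BJ)/def2-SVP. From B3LYP-D3(BJ)/def2-SVP to ωB97M-V/def2-TZVP this step's barrier goes from 28.4 kcal/mol to 27.7 kcal/mol: by -0.7 kcal/mol. In its class, 53 steps computed alike, the same change comes to +0.1 kcal/mol in the median and to between -5.1 kcal/mol and +2.6 kcal/mol in eight of ten: this step lies inside that span. In the median the class hardly moves, by +0.1 kcal/mol: what matters is the allowance; for a next step of this class computed alike, add the class's median to its barrier at B3LYP-D3(BJ)/def2-SVP and allow 5.2 kcal/mol either way for the barrier at ωB97M-V/def2-TZVP: in the class itself that held for eight of ten or more of the steps. This step itself: 28.4 kcal/mol at B3LYP-D3(BJ)/def2-SVP against 27.7 kcal/mol at ωB97M-V/def2-TZVP, 0.7 kcal/mol apart; with the median added 28.5 kcal/mol, 0.8 kcal/mol apart: within the allowance; here the barrier at B3LYP-D3(BJ)/def2-SVP taken as it is lies nearer than the sum. This step is one of the 53 steps counted.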